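I take the drawing as my start: `CC(=O)OCC[C:5]#[CH:3].C[BH:6]C>>CC(=O)OCC/[CH:5]=[CH:3]/[B:6](C)C`. Three bonds change as drawn: C3-B6 forms, C5-H6 forms, B6-H6 breaks. The step drawn here, read from left to right, is a hydroboration of an alkyne by a free monomeric borane, boron and hydrogen adding to one side over four centres. Partner A is `[CH:3]#[C:5]CCOC(C)=O`, which bears C3 and C5, and partner B is `C[BH:6]C`, which bears H6 and B6.

Now I read the neighbours. C3 is the end of the triple bond and keeps its own hydrogen. C5 carries the chain, two methylene groups leading to the oxygen of the ester group. Boron keeps its two methyl groups. The carbon pair C3-C5 is drawn triple on the left and double on the right. So one atom of the triple bond takes boron, and the other takes the hydrogen that boron gives up.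

I have three questions to settle. How long are the three bonds at the saddle point? Of the two new bonds, which has come further there? Which partner gives up charge on the way in? Then I want the height of the barrier and the place where the step ends.

I start with geometry. The saddle point has 1.75 Å for C3-B6 and 1.84 Å for C5-H6 and 1.25 Å for B6-H6 at the transition state. I set B6-H6 beside its starting value, and the calculation has B6-H6 at 1.22 Å at the reactant end of the path. For the new bonds I look at the other end, where the optimised structure has C3-B6 at 1.56 Å at the product end of the path and C5-H6 at 1.10 Å.

Next I turn to how far each bond has moved. The bond orders are of Wiberg's kind, in the IAO basis and the charges are IAO charges, at B3LYP-D3(BJ)/def2-SVP. The bond order of C5-H6 at the transition state, 0.13, is smaller than that of C3-B6, 0.58. Along the path C5-H6 lags behind C3-B6. Now I put each bond on its own scale. For the new bond to boron, C3-B6 has covered 52% of the way to its product bond order at the transition state. For the new bond to carbon, C5-H6 has covered 14% of the way to its product bond order. For the bond that breaks, B6-H6 has covered 21% of the way to its product bond order. I want the whole step on one line. The three forming and breaking bonds have made 29% of their change in bond order on average, and this is an early transition state. Does an intermediate come into it? The path has a single stage.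

What moves in the saddle point itself? I find a single imaginary frequency of 349i cm-1. Of the stretching of the three forming and breaking bonds in the imaginary mode, C5-H6 makes up 88%.

Now the charge question. Partner A has given up 0.25 e of charge at the transition state, and partner B has taken up 0.25 e of charge at the transition state. On boron itself I read 0.20 e on B6 at the reactant end of the path and 0.03 e on B6 at the transition state.

That leaves the energies. Unless something else is named, barriers are counted from the separated molecules and given in electronic energy with zero-point energy, in the gas phase, at ωB97M-V/def2-TZVP//B3LYP-D3(BJ)/def2-SVP. I commit to one figure: the calculation gives a 3.5 kcal/mol barrier above the separated molecules, in electronic energy with zero-point energy at ωB97M-V/def2-TZVP//B3LYP-D3(BJ)/def2-SVP in the gas phase. My last question is where the step ends. The path closes with a reaction energy that comes to -46.4 kcal/mol between the separate, relaxed molecules of the two sides, in electronic energy with zero-point energy at ωB97M-V/def2-TZVP//B3LYP-D3(BJ)/def2-SVP in the gas phase.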